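I begin with what is drawn. The diene is `C[C:9](=[CH2:5])[C:4](F)=[CH2:1]`. A fluorine sits on C4 and a methyl group on C9. C1 and C5 are its two methylene ends. The imine is `C/[N:7]=[CH:3]/c1ccoc1`. A methyl group sits on N7, and the 3-furyl ring sits on C3. The reaction as drawn is `C[C:9](=[CH2:5])[C:4](F)=[CH2:1].C/[N:7]=[CH:3]/c1ccoc1>>C[C:9]1=[C:4](F)[CH2:1][N:7](C)[C@@H:3](c2ccoc2)[CH2:5]1`. The other member keeps that diene and swaps only the ring on C3. Its imine is `C/[N:7]=[CH:3]/C1CC1`, with a cyclopropyl group in that place. C3 gains a bond, so the group that varies stands directly on a reacting atom.

Which bonds must change? C5-C3 forms. C1-N7 forms. C3-N7 drops to a single bond. C5-C9 drops to a single bond, C4-C1 drops to a single bond, and C9-C4 rises to a double bond. The product ring has six atoms: C1, C4, C9, C5, C3 and N7.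

What would one expect from these structures alone? The forecaster reasoned that the barrier would depend on how well the group on C3 would stabilize the partial charge building there. It thought the furyl ring would delocalize that partial positive charge. It judged the cyclopropyl group a poor substitute for such a ring. The forecaster expected the 3-furyl member to have the lower barrier. The forecaster also guessed how wide the gap between the two barriers would be.

Unless something else is named, an energy here is an electronic energy at ωB97M-V/def2-TZVP on geometries from B3LYP-D3(BJ)/def2-SVP in the gas phase and a barrier is counted from the separated molecules. Each member's transition state is the endo one; the exo paths are not compared here. The blind forecast that the 3-furyl member would have the lower barrier holds: the barrier in electronic energy above the separated molecules at ωB97M-V/def2-TZVP//B3LYP-D3(BJ)/def2-SVP in the gas phase for the 3-furyl member, 27.8 kcal/mol, is lower than that for the cyclopropyl member, 30.2 kcal/mol. As for the size of the gap, the blind forecast of 2.5 kcal/mol for the gap by which the 3-furyl member would lie below the other, both barriers taken in electronic energy above the separated molecules at ωB97M-V/def2-TZVP//B3LYP-D3(BJ)/def2-SVP in the gas phase, came out 0.1 kcal/mol too large, which counts as a hit. With the one swap on C3, the barrier in electronic energy above the separated molecules at ωB97M-V/def2-TZVP//B3LYP-D3(BJ)/def2-SVP in the gas phase of the 3-furyl member lies 2.4 kcal/mol below that of the cyclopropyl member. I also want the barrier pair on the method that made the geometries. The barrier in electronic energy above the separated molecules at B3LYP-D3(BJ)/def2-SVP in the gas phase for the 3-furyl member, 20.7 kcal/mol, is lower than that for the cyclopropyl member, 23.4 kcal/mol.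

Now I look at each transition state. The group stands on C3. The bond to ask about is C5-C3. C5-C3 at the transition state of the cyclopropyl member, 2.18 Å, is shorter than that bond at the transition state of the 3-furyl member, 2.37 Å. Then I turn to the other new bond, at N7. C1-N7 at the transition state of the cyclopropyl member, 2.04 Å, is longer than that bond at the transition state of the 3-furyl member, 1.90 Å.

I want bond orders beside these lengths. By bond order is meant the Wiberg bond order in the IAO basis, at B3LYP-D3(BJ)/def2-SVP. The mean share of their change in bond order that the two forming bonds have made at the transition state of the cyclopropyl member, 42%, and that at the transition state of the 3-furyl member, 42%, are about the same. I set the two bonds of the cyclopropyl member against each other. C1-N7 and C5-C3 are about equally far along at the transition state of the cyclopropyl member. The 3-furyl member gets the same test. At the transition state of the 3-furyl member, C5-C3 is less advanced than C1-N7. How evenly do the two bonds change? The synchronicity at the transition state of the cyclopropyl member, 0.96, is larger than that at the transition state of the 3-furyl member, 0.73. And where on the path does the saddle point stand? The transition state is central in both members.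

Where does the step end? The reaction energy in electronic energy between the separate, relaxed molecules of the two sides at ωB97M-V/def2-TZVP//B3LYP-D3(BJ)/def2-SVP in the gas phase for the cyclopropyl member, -31.4 kcal/mol, and that for the 3-furyl member, -31.9 kcal/mol, are about the same.

Does the C1-N7 distance go along with the barrier here?

In this pair the lower barrier in electronic energy above the separated molecules at ωB97M-V/def2-TZVP//B3LYP-D3(BJ)/def2-SVP in the gas phase goes with the shorter C1-N7 distance at the transition state.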